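`C[C@@:2]1(c2ccncc2)[CH2:3][CH:9]=[N:6]1>>C/[C:2](c1ccncc1)=[N:6]\[CH:9]=[CH2:3]`

`C[C@:2]1(c2ccc(Br)cc2)[CH2:3][CH:9]=[N:6]1>>C/[C:2](c1ccc(Br)cc1)=[N:6]\[CH:9]=[CH2:3]`

Each of the two reactions drawn here, read from left to right, is a four-electron ring opening of a 1-azetine.

Same in both the 4-pyridyl member and the 4-bromophenyl member: the ring and every bond change in it. Each reactant is a four-membered ring of three carbons and one nitrogen, with one double bond in the ring. Going round it: C2 is a saturated carbon bonded to N6 and C3, C3 is a methylene, C9 carries one hydrogen, and N6 is joined to C9 by the double bond. One ring bond breaks, C3-C2, and no bond forms between atoms that were unbonded. The other changes run along the remaining chain: C3-C9 rises to a double bond, C9-N6 drops to a single bond, and N6-C2 rises to a double bond. C2 also carries a methyl group in both members. The one group that differs is the other substituent on C2: a 4-pyridyl ring in one member, a 4-bromophenyl ring in the other. It sits directly on C2, one end of the bond that breaks. Each product is an open chain: C2 is now an imine carbon still holding its methyl group and its ring, and N6 bears a vinyl group made of C9 and C3.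

Each structure is the one optimised at B3LYP-D3(BJ)/def2-SVP, whatever the level of its energy; either member's barrier starts from the reactant at its lowest located minimum; the barriers are given in electronic energy, in the gas phase; gaps of 1.0 kcal/mol or less are left uncalled.

The 4-pyridyl member's barrier stands at 31.6 kcal/mol and the 4-bromophenyl member's at 30.5 kcal/mol at B3LYP-D3(BJ)/def2-SVP; the 4-bromophenyl member's is the lower by 1.1 kcal/mol.

At B3LYP-D3(BJ)/def2-TZVP the calculation gives 30.3 kcal/mol for the 4-pyridyl member and 29.1 kcal/mol for the 4-bromophenyl member: the two lie 1.2 kcal/mol apart, and the 4-bromophenyl member has the lower barrier.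

From B3LYP-D3(BJ)/def2-SVP to B3LYP-D3(BJ)/def2-TZVP the 4-pyridyl member's barrier moves by -1.3 kcal/mol and the 4-bromophenyl member's by -1.4 kcal/mol; the gap, the 4-bromophenyl member's barrier less the 4-pyridyl member's, goes from -1.1 kcal/mol to -1.2 kcal/mol: a move of 0.1 kcal/mol.

For the 399 pairs counted in this class, which 336 reactions make up, 1.3 kcal/mol is the median size of a barrier's move and 0.3 kcal/mol that of a gap's; eight of ten gaps move by 1.0 kcal/mol or less; 266 of the pairs have a gap that is called at B3LYP-D3(BJ)/def2-SVP: at B3LYP-D3(BJ)/def2-TZVP the order is kept in 243 of these, turned round in none and too close to call in 23; this pair is among those counted.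

Turning to a further pair of the class, carry the gap over from B3LYP-D3(BJ)/def2-SVP to B3LYP-D3(BJ)/def2-TZVP unchanged and allow 1.0 kcal/mol, which covers eight cases of ten; a barrier by itself moves by 1.3 kcal/mol in the median, at least twice as far as a gap (0.3 kcal/mol); none of these numbers says how accurate either level is.

Here the gap moves by 0.1 kcal/mol, which is within the allowance of 1.0 kcal/mol; and the order stands: the lower barrier is the 4-bromophenyl member's at B3LYP-D3(BJ)/def2-SVP and at B3LYP-D3(BJ)/def2-TZVP.

How often such an estimate holds was counted on some computed cases of the class; for further cases it may hold less often.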